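Student: Given `C[C:2](=[O:4])/[CH:1]=[CH:6]\[O:8][C:9](C)=O>>C/[C:2]([O:4][C:9](C)=O)=[CH:1]/[CH:6]=[O:8]`, how high is the barrier of this step, and how far does the number differ from one level of theory to another?

Tutor: The bond to be made is O4-C9, and the bond to be broken is O8-C9. Read the labels on the left-hand side. C9 is the carbonyl carbon of the acetyl group, and it is bonded to O8, which is bonded to C6. O4 is the carbonyl oxygen on C2, and C2 is joined through C1 to C6. The chain O4, C2, C1, C6, O8 links the two oxygens, so C9 passes from one end of that chain to the other. The four bonds of the chain change with it. C2-C1 rises to a double bond, and C6-O8 rises to a double bond. O4-C2 drops to a single bond, and C1-C6 drops to a single bond. On the right-hand side, C6 and O8 make up the aldehyde end.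

The step drawn here, read from left to right, is a 1,5-shift of an acyl group between the two oxygens of an enol ester of a 1,3-dicarbonyl compound.

The saddle point and the minima on both sides were optimised at B3LYP-D3(BJ)/def2-SVP in the gas phase. Each of the other levels, B3LYP/6-31G(d), M06-2X/6-311+G(d,p) and M06-2X/6-31G(d), is a single point on those geometries. How high is the barrier at the level of the geometry? What does each of the other three levels do to that number? And what does the energy between the two sides come to?

Let us fix the terms for what comes: unless something else is named, an energy here is an electronic energy at B3LYP-D3(BJ)/def2-SVP in the gas phase, and a barrier is counted from the reactant at its lowest located minimum.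

Take the shifts before the barriers themselves, and take the other levels by name, one functional after another and, within a functional, one basis set after another.

Set against B3LYP-D3(BJ)/def2-SVP, B3LYP/6-31G(d)//B3LYP-D3(BJ)/def2-SVP raises the barrier, counted from the reactant at its lowest located minimum, by 1.9 kcal/mol, both in electronic energy in the gas phase.

Moving to the next name, set against B3LYP-D3(BJ)/def2-SVP, M06-2X/6-311+G(d,p)//B3LYP-D3(BJ)/def2-SVP raises the barrier, counted from the reactant at its lowest located minimum, by 4.3 kcal/mol, both in electronic energy in the gas phase.

Keep that functional and change the basis set, and set against B3LYP-D3(BJ)/def2-SVP, M06-2X/6-31G(d)//B3LYP-D3(BJ)/def2-SVP raises the barrier, counted from the reactant at its lowest located minimum, by 4.7 kcal/mol, both in electronic energy in the gas phase.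

Now the barriers themselves, in the same order, starting from the level of the geometry. The step has a barrier of 13.5 kcal/mol in electronic energy above the reactant at its lowest located minimum at B3LYP-D3(BJ)/def2-SVP in the gas phase. The first single point shows a barrier of 15.4 kcal/mol in electronic energy above the reactant at its lowest located minimum at B3LYP/6-31G(d)//B3LYP-D3(BJ)/def2-SVP in the gas phase. The next one brings a barrier of 17.9 kcal/mol in electronic energy above the reactant at its lowest located minimum at M06-2X/6-311+G(d,p)//B3LYP-D3(BJ)/def2-SVP in the gas phase. The third single point returns a barrier of 18.3 kcal/mol in electronic energy above the reactant at its lowest located minimum at M06-2X/6-31G(d)//B3LYP-D3(BJ)/def2-SVP in the gas phase.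

That leaves the last question, the two sides of the equation as drawn. For these the calculation has a reaction energy in electronic energy between the separate, relaxed molecules of the two sides at B3LYP-D3(BJ)/def2-SVP in the gas phase that comes to 0.9 kcal/mol. The first single point yields a reaction energy in electronic energy between the separate, relaxed molecules of the two sides at B3LYP/6-31G(d)//B3LYP-D3(BJ)/def2-SVP in the gas phase that comes to 3.2 kcal/mol. The next one brings a reaction energy in electronic energy between the separate, relaxed molecules of the two sides at M06-2X/6-311+G(d,p)//B3LYP-D3(BJ)/def2-SVP in the gas phase that comes to 1.4 kcal/mol. The third single point returns a reaction energy in electronic energy between the separate, relaxed molecules of the two sides at M06-2X/6-31G(d)//B3LYP-D3(BJ)/def2-SVP in the gas phase that comes to 1.6 kcal/mol.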